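The bonds to make and to break can be read straight off the drawing: `CC(=O)/[CH:2]=[N+:5](/C)[O-:1].C1CC([CH:3]=[CH2:8])C1>>CC(=O)[C@H:2]1[N:5](C)[O:1][C@@H:3](C2CCC2)[CH2:8]1`. C2-C8 forms and O1-C3 forms. No link between two atoms is lost outright, but two double bonds give way: C2-N5 drops to a single bond, and C8-C3 drops to a single bond. The step drawn here, read from left to right, is a 1,3-dipolar cycloaddition of a nitrone to an alkene.

On the left, C2 carries a hydrogen and the carbonyl group, N5 carries a methyl group, and O1 sits on N5. N5 has a formal plus charge and O1 a formal minus charge. In the alkene, C3 carries the cyclobutyl group and C8 is the methylene end. On the right, C2, N5, O1, C3 and C8 make up a five-membered ring with no formal charges.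

The saddle point and the minima on both sides were optimised at B3LYP-D3(BJ)/def2-SVP, and every other level here is a single point on those geometries. The saddle point is the exo one, with a ring of five reacting atoms and with the carbonyl group s-trans to the C2-N5 double bond. How high is the barrier for this step, and how far does the number differ from level to level? The setting, unless another is named: electronic energy, B3LYP-D3(BJ)/def2-SVP, the gas phase, with a barrier measured from the separated molecules.

The step has a barrier that comes to 7.1 kcal/mol in electronic energy above the separated molecules at B3LYP-D3(BJ)/def2-SVP in the gas phase. Of the other levels, the first gives a barrier that comes to 16.7 kcal/mol in electronic energy above the separated molecules at B3LYP/def2-SVP//B3LYP-D3(BJ)/def2-SVP in the gas phase. Next comes a barrier that comes to 6.0 kcal/mol in electronic energy above the separated molecules at PBE0-D3(BJ)/def2-SVP//B3LYP-D3(BJ)/def2-SVP in the gas phase.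

Now the two ends of the step, the starting pair and the finished ring. The optimised structures give a reaction energy of -30.3 kcal/mol in electronic energy between the separate, relaxed molecules of the two sides at B3LYP-D3(BJ)/def2-SVP in the gas phase. The first of the other levels gives a reaction energy of -21.6 kcal/mol in electronic energy between the separate, relaxed molecules of the two sides at B3LYP/def2-SVP//B3LYP-D3(BJ)/def2-SVP in the gas phase. Next comes a reaction energy of -38.0 kcal/mol in electronic energy between the separate, relaxed molecules of the two sides at PBE0-D3(BJ)/def2-SVP//B3LYP-D3(BJ)/def2-SVP in the gas phase.

Back to the barrier, and to the level at which the structures were optimised: how far do the other two levels lie from it? From B3LYP-D3(BJ)/def2-SVP to B3LYP/def2-SVP//B3LYP-D3(BJ)/def2-SVP the barrier, counted from the separated molecules, rises by 9.6 kcal/mol; both barriers are in electronic energy in the gas phase. In the same way, from B3LYP-D3(BJ)/def2-SVP to PBE0-D3(BJ)/def2-SVP//B3LYP-D3(BJ)/def2-SVP the barrier, counted from the separated molecules, falls by 1.1 kcal/mol; both barriers are in electronic energy in the gas phase.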